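What sits at the atoms that react? The step as drawn is `O=[N+]([O-])c1cccc([C:4]#[N+:2][N-:8][C:7](c2ccccc2)=[O:9])c1>>O=[N+]([O-])c1cccc(-[c:4]2[o:9][c:7](-c3ccccc3)[n:8][n:2]2)c1`.

As drawn, from left to right, this step is a ring closure of an N-acyl nitrile imine to a 1,3,4-oxadiazole.

Which groups stand on the two ends of the reacting unit? On the left, one open chain of five atoms runs from C4 through N2, N8 and C7 to O9. C4, at one end, carries a benzene ring with a nitro group meta to it. C7, near the other end, carries a plain phenyl ring, and O9 is the carbonyl oxygen on C7.

Where are the formal charges of the chain? N2 bears a formal positive charge and N8 a formal negative charge. The ring on the right bears no formal charge.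

Which bonds are new, and which are gone? C4-O9 is the one new bond on the product side, and it joins the two ends of the chain. As drawn, no bond breaks.

What becomes of the bonds along the chain? C7-O9, the carbonyl double bond on the left, drops to a single bond. N8-C7, single on the left, rises to a double bond. C4-N2, triple on the left, drops to a double bond in the ring.

What is the product, then? It is one molecule with a new ring of five atoms: two carbons, two nitrogens and one oxygen.

The level is B3LYP-D3(BJ)/def2-SVP in the gas phase, for geometries and harmonic frequencies too; both reaction energies are differences between the reactant and the product, each at its lowest located minimum, product side less reactant side; the class is one in which one molecule becomes another; 298.15 K, every species an ideal gas at 1 atm. This step has an electronic reaction energy of -33.8 kcal/mol; in free energy it stands at -30.3 kcal/mol: a correction of +3.5 kcal/mol. Of this correction +0.8 kcal/mol is zero-point energy and thermal enthalpy and +2.7 kcal/mol the entropy term. Class aside, over 14,077 computed steps in which one molecule becomes another, none larger than 26 non-hydrogen atoms, the median correction is 0.0 kcal/mol, four in five from -1.7 kcal/mol to +2.8 kcal/mol; where no class is known, nothing is added to the electronic reaction energy; keep a margin of 2.8 kcal/mol. Within the class, over 134 counted steps, the correction has its median at +3.7 kcal/mol; +3.3 kcal/mol to +4.4 kcal/mol holds four of five; this step lies inside that range. To estimate the reaction energy in free energy of a further step of this class, add 3.7 kcal/mol to its electronic reaction energy and allow 0.7 kcal/mol, that range's farthest reach from its median; what the margin covers is the correction's spread, not the error of a reaction energy. On this step the coarser rule adds nothing: -33.8 kcal/mol against -30.3 kcal/mol computed, 3.5 kcal/mol apart, outside the coarser rule's margin of 2.8 kcal/mol. The class's rule yields -33.8 kcal/mol plus 3.7 kcal/mol, that is -30.1 kcal/mol, and leaves 0.2 kcal/mol to the computed -30.3 kcal/mol: inside the class's margin of 0.7 kcal/mol; the nearer estimate is the class's. On the same geometries the more reliable ωB97M-V/def2-TZVP gives this step an electronic reaction energy of -42.9 kcal/mol.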